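`Clc1ccccc1[C:4]#[N+:9][O-:3].C[C:7]#[C:1]Br>>C[c:7]1[o:3][n:9][c:4](-c2ccccc2Cl)[c:1]1Br`

`C[Si](C)(C)[C:4]#[N+:9][O-:3].C[C:7]#[C:1]Br>>C[Si](C)(C)[c:4]1[n:9][o:3][c:7](C)[c:1]1Br`

The two reactions drawn here belong to one class: read from left to right, each is a 1,3-dipolar cycloaddition of a nitrile oxide to an alkyne.

In the 2-chlorophenyl member and the trimethylsilyl member alike, the alkyne is the same molecule: a three-carbon chain in which C1 and C7 are joined by a triple bond, C7 carries a methyl group and C1 carries a bromine atom. The nitrile oxide has the same three-atom unit in both: C4 is triply bonded to N9, N9 carries a formal positive charge, and O3, bonded to N9, carries a formal negative charge. Two bonds form in each reaction, C4-C1 and O3-C7, and the drawing marks none as breaking. These two bonds close a five-membered ring of C4, N9, O3, C7 and C1. The triple bonds C4-N9 and C1-C7 of the reactants stand in the product as bonds of that ring. The one group that is changed sits on C4, an atom that gains a bond: in the 2-chlorophenyl member a benzene ring is attached to C4, with chlorine on the ring carbon next to the point of attachment; in the trimethylsilyl member a silicon atom bearing three methyl groups is attached to C4. Each product is an isoxazole with the methyl group on C7, bromine on C1 and the changed group on C4.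

Both members' barriers are counted from the separated molecules; a gap is called only where it is larger than 1.0 kcal/mol; the energies in both media rest on the geometries optimised in the gas phase; every barrier below is an electronic energy at B3LYP-D3(BJ)/def2-SVP. In the gas phase the barrier is 11.2 kcal/mol for the 2-chlorophenyl member and 15.4 kcal/mol for the trimethylsilyl member: the two lie 4.2 kcal/mol apart, and the 2-chlorophenyl member has the lower barrier. The 2-chlorophenyl member's barrier stands at 12.0 kcal/mol and the trimethylsilyl member's at 16.5 kcal/mol in a conductor-like polarizable continuum model of toluene; between the two lies a gap of 4.5 kcal/mol, the 2-chlorophenyl member being the lower. The 2-chlorophenyl member's barrier moves by +0.8 kcal/mol from the gas phase to the conductor-like model of toluene, the trimethylsilyl member's by +1.1 kcal/mol; the trimethylsilyl member's barrier less the 2-chlorophenyl member's makes a gap of +4.2 kcal/mol before the change and of +4.5 kcal/mol after, a move of 0.3 kcal/mol. Over 182 counted pairs, made of 139 reactions of this class, a single barrier moves by a median of 1.1 kcal/mol, the gap of a pair by a median of 0.2 kcal/mol, signs left aside; eight of ten gaps stay within 0.5 kcal/mol; the order that is called in the gas phase, in 99 pairs, stands in the conductor-like model of toluene in 92, is turned round in none and is too close to call in 7; the count takes in this pair too. Where a further pair of the class comes in, carry the gap over from the gas phase to the conductor-like model of toluene unchanged and allow 0.5 kcal/mol, which covers eight cases of ten; a barrier by itself moves by 1.1 kcal/mol in the median, at least twice as far as a gap (0.2 kcal/mol); none of these numbers says how accurate the continuum model is. For this pair the gap's move is 0.3 kcal/mol: within the 0.5 kcal/mol that covers eight cases of ten; the order of the two holds, with the 2-chlorophenyl member the lower in the gas phase as in the conductor-like model of toluene.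

How often such an estimate holds was counted on some computed cases of the class; for further cases it may hold less often.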